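The bonds to be made and broken are read from the labelled reaction `O=c1o[cH:7][cH:1][cH:9][c:5]1Cl.c1csc([C:2]#[CH:4])c1>>O=C1O[C@@H:7]2[CH:1]=[CH:9][C@@:5]1(Cl)[C:2](c1cccs1)=[CH:4]2`. The step drawn here, read from left to right, is a Diels-Alder reaction of a 2-pyrone with an alkyne. C5-C2 and C7-C4 are the two bonds to be made, each between a carbon of the pyrone and a carbon of the alkyne. No bond is marked as broken: every pair of atoms bonded on the left remains bonded on the right, and what is lost lies in the multiplicity of some of those bonds. The left side holds two molecules. The pyrone is a six-membered ring of five carbons and one oxygen, with a carbonyl group beside that ring oxygen. The alkyne is a thiophene, a five-membered ring containing one sulfur, that carries an ethynyl group. C5-C2 joins the pyrone carbon bearing the chlorine to the alkyne carbon bearing the thiophene ring. C7-C4 joins the pyrone carbon bonded to the ring oxygen to the terminal alkyne carbon, and each of these two atoms bears a hydrogen. The right side holds one molecule, a bicyclic lactone with C5 and C7 as bridgeheads and three bridges of two atoms each: the carbonyl carbon with the ring oxygen, C9 with C1, and C2 with C4. C1-C9 rises to a double bond, while C5-C9 and C1-C7 drop to single bonds. C2-C4, a triple bond on the left, is a double bond on the right. The product is drawn with a defined configuration at C5 and at C7. Geometries, harmonic frequencies and energies are all computed at B3LYP-D3(BJ)/def2-SVP in the gas phase; each reaction energy is the difference between the separate, relaxed molecules of the two sides: what the product side has, less what the reactant side has; the class is one in which two molecules become one; free energies are for ideal gases at 298.15 K, each species at 1 atm. In electronic energy the reaction energy is -34.3 kcal/mol, in free energy -16.3 kcal/mol: this step's correction comes to +18.0 kcal/mol. The entropy term alone comes to +15.3 kcal/mol: the product is one molecule where two moved and turned freely, and that motion is now vibration; the rest of the correction, +2.7 kcal/mol, is zero-point energy and thermal enthalpy. Whatever the class, over 22,021 computed steps in which two molecules become one, the largest with 28 non-hydrogen atoms, the median correction is +18.1 kcal/mol, four in five from +16.1 kcal/mol to +19.7 kcal/mol; a step of an unknown class can go by this: add 18.1 kcal/mol to its electronic reaction energy, give or take 2.0 kcal/mol. The margin is too narrow for some kinds of joining, though, whose correction is only about 15 kcal/mol. +18.1 kcal/mol is the median correction of 389 counted steps of this one class; four in five of them lie from +16.6 kcal/mol to +18.9 kcal/mol; the step told here stands inside that range. On a further step of the class the estimate of the reaction energy in free energy is its electronic reaction energy plus 18.1 kcal/mol, give or take 1.5 kcal/mol, that range's farthest reach from its median; both margins are on the correction between the two kinds of energy, neither on the level's own error. The coarser rule, worked on this step, gives -16.2 kcal/mol where the calculation has -16.3 kcal/mol: 0.1 kcal/mol apart, inside the coarser rule's margin of 2.0 kcal/mol. Worked with the class's median, -34.3 kcal/mol plus 18.1 kcal/mol comes to -16.2 kcal/mol, 0.1 kcal/mol from the computed -16.3 kcal/mol, inside the class's margin of 1.5 kcal/mol; on this step neither rule is the closer.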